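Start with what you can read off the drawing, here for the propyl member: `O=c1o[cH:1][cH:5][cH:9][cH:2]1.CCC[CH:8]=[CH2:7]>>CCC[C@H:8]1[C@@H:2]2C(=O)O[C@@H:1]([CH:5]=[CH:9]2)[CH2:7]1`. C1 and C2 are the ring carbons that take new bonds. C1 carries the ring oxygen, and C2 sits next to the lactone carbonyl carbon. On the alkene, C7 is a bare methylene end and C8 carries the group. Two bonds form, C2-C8 and C1-C7, and C8-C7 drops to a single bond. What do we change? Only the group on C8: you swap the propyl chain for a 4-methylphenyl ring, which gives the alkene `C=Cc1ccc(C)cc1`. That group stands directly on an atom that gains a bond.

What should the swap do? The forecaster reasoned that the lactone carbonyl leaves the ring electron-poor, and that such a ring would pair best with an electron-rich, polarizable alkene. It reasoned that an aryl group conjugated with the alkene would raise the alkene's filled orbital and narrow the gap to the ring's empty orbital. The methyl on that aryl ring should add further donation. A propyl group would donate only weakly. The forecaster expected the 4-methylphenyl member to have the lower barrier by the amount that conjugation typically brings to an alkene.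

What follows is electronic energy at ωB97M-V/def2-TZVP on geometries from B3LYP-D3(BJ)/def2-SVP in the gas phase wherever nothing else is named, with each barrier counted from the separated molecules. The blind forecast that the 4-methylphenyl member would have the lower barrier holds: the barrier in electronic energy above the separated molecules at ωB97M-V/def2-TZVP//B3LYP-D3(BJ)/def2-SVP in the gas phase for the propyl member, 20.1 kcal/mol, is higher than that for the 4-methylphenyl member, 18.0 kcal/mol. As for the size, the blind forecast of 3.5 kcal/mol for the gap by which the 4-methylphenyl member would lie below the other, both barriers taken in electronic energy above the separated molecules at ωB97M-V/def2-TZVP//B3LYP-D3(BJ)/def2-SVP in the gas phase, came out 1.4 kcal/mol too large, which counts as a hit. From one member across to the other, the barrier in electronic energy above the separated molecules at ωB97M-V/def2-TZVP//B3LYP-D3(BJ)/def2-SVP in the gas phase of the propyl member lies 2.1 kcal/mol above that of the 4-methylphenyl member.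

Now go to each member's transition state. Bond orders are Wiberg bond orders in the IAO basis and charges are IAO charges, at B3LYP-D3(BJ)/def2-SVP. The group stands on C8. The next bond to ask about is C2-C8. How long is it? C2-C8 at the transition state of the 4-methylphenyl member, 2.51 Å, is longer than that bond at the transition state of the propyl member, 2.32 Å. And the other new bond, C1-C7? C1-C7 at the transition state of the propyl member, 2.11 Å, is longer than that bond at the transition state of the 4-methylphenyl member, 1.98 Å.

Now set the two bonds of each member side by side. C2-C8 at the transition state of the 4-methylphenyl member, 2.51 Å, is longer than C1-C7, 1.98 Å, and C2-C8 at the transition state of the propyl member, 2.32 Å, is longer than C1-C7, 2.11 Å. Which bond is further along in the 4-methylphenyl member? C1-C7 is further along than C2-C8 at the transition state of the 4-methylphenyl member. Where on the path does the saddle point sit? The transition state is early in both members. What about the charges on the four reacting carbons? The two members are about the same in the charge on C2, the charge on C1, the charge on C8 and the charge on C7, all at the transition state.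

Where does the step end? The reaction energy in electronic energy between the separate, relaxed molecules of the two sides at ωB97M-V/def2-TZVP//B3LYP-D3(BJ)/def2-SVP in the gas phase for the propyl member, -31.2 kcal/mol, is lower than that for the 4-methylphenyl member, -29.1 kcal/mol. Compare the barriers once more: the barrier in electronic energy above the separated molecules at B3LYP-D3(BJ)/def2-SVP in the gas phase for the propyl member, 16.3 kcal/mol, is higher than that for the 4-methylphenyl member, 13.3 kcal/mol.

Does the barrier go along with the C2-C8 distance at the transition state? In this pair the lower barrier in electronic energy above the separated molecules at ωB97M-V/def2-TZVP//B3LYP-D3(BJ)/def2-SVP in the gas phase goes with the longer C2-C8 distance at the transition state.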